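Begin with what the two paths share, class: the same two molecules, `C[C:7](C)=[S+:9][O-:6]` and `C[C:4]#[C:5]c1ccco1`. Take the sulfur compound. You see a chain of three atoms: C7 carries two methyl groups, S9 stands in the middle with a formal plus charge, and O6 stands at the far end with a formal minus charge. Now look at the alkyne. It has a carbon-carbon triple bond, with a methyl group on C4 and the furan ring on C5.

What has to happen? C7 and O6 each take one alkyne carbon, and a ring of five atoms closes, holding C7, S9, O6, C4 and C5. Two bonds form on each path. C7-S9 drops to a single bond, and the triple bond between C4 and C5 becomes a double bond in the ring. All of that is common ground.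

Where, then, is the fork? It lies in which alkyne carbon goes to which end of the chain. Here is path 1 as drawn: `C[C:7](C)=[S+:9][O-:6].C[C:4]#[C:5]c1ccco1>>C[C:7]1(C)[S:9][O:6][C:5](c2ccco2)=[C:4]1C`. C7-C4 forms and O6-C5 forms, and the oxygen ends up on the carbon bearing the furan ring, in `CC1=C(c2ccco2)OSC1(C)C`. Path 2 swaps the pairing: `C[C:7](C)=[S+:9][O-:6].C[C:4]#[C:5]c1ccco1>>C[C:7]1(C)[S:9][O:6][C:4](C)=[C:5]1c1ccco1`. C7-C5 forms and O6-C4 forms, and the oxygen ends up on the carbon bearing the methyl group, in `CC1=C(c2ccco2)C(C)(C)SO1`.

You now have three questions. What lengths do the new bonds show at each transition state? How high is each barrier? What sets the two transition states apart?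

Go to path 1 and its saddle point, where the reacting atoms form a ring of five atoms. The optimised structure has C7-C4 at 2.21 Å and O6-C5 at 2.20 Å at the transition state of path 1. Path 2 also has a ring of five reacting atoms, and its saddle point shows C7-C5 at 2.35 Å and O6-C4 at 2.02 Å at the transition state of path 2.

How high do these two saddle points lie? Barriers are counted from the separated molecules; unless something else is named they are given in electronic energy, in the gas phase, at ωB97M-V/def2-TZVP//B3LYP-D3(BJ)/def2-SVP. Setting the paths side by side, from path 1 to path 2 the barrier in electronic energy above the separated molecules at ωB97M-V/def2-TZVP//B3LYP-D3(BJ)/def2-SVP in the gas phase goes down by 2.3 kcal/mol, from 25.1 kcal/mol to 22.8 kcal/mol. For the verdict on the fork, path 2 is favoured over path 1, of the paths computed.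

What sets the transition states apart? You need one definition before you go on: the bond orders are of Wiberg's kind, in the IAO basis and the charges are IAO charges, at B3LYP-D3(BJ)/def2-SVP. Where does each transition state lie on its path? The transition state is early in both paths. And how do the two new bonds of path 2 stand against each other? At the transition state of path 2, O6-C4 and C7-C5 are about equally far along.

Now the charges, taken one atom at a time. At the carbon end of the chain, the charge on C7 at the transition state of path 1, -0.09 e, and that at the transition state of path 2, -0.08 e, are about the same. At the oxygen end, the charge on O6 at the transition state of path 2, -0.69 e, is more positive than that at the transition state of path 1, -0.72 e. And the alkyne carbons? Path 1 shows a charge of -0.08 e on C4 at the transition state of path 1 and a charge of 0.01 e on C5. Path 2 shows a charge of -0.14 e on C5 at the transition state of path 2 and a charge of 0.09 e on C4.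

What about the two rings once they are closed? The reaction energy in electronic energy between the separate, relaxed molecules of the two sides at ωB97M-V/def2-TZVP//B3LYP-D3(BJ)/def2-SVP in the gas phase on path 2, -49.4 kcal/mol, is lower than that on path 1, -45.9 kcal/mol. Finally, back to the barriers, now from the geometry calculation: the barrier in electronic energy above the separated molecules at B3LYP-D3(BJ)/def2-SVP in the gas phase on path 1, 14.7 kcal/mol, is higher than that on path 2, 13.0 kcal/mol.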